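Before any number exists, what is there to look at? The forecaster could see the structures, the bonds that change, the level and the medium, and it could see no number of the calculation. So the drawing has to come first, and the step as drawn is `Clc1ccc([CH:2]=[N+:3]=[N-:5])cc1.C[C:4]#[C:6]CO>>C[C:4]1=[C:6](CO)[N:5]=[N:3][C@@H:2]1c1ccc(Cl)cc1`.

The step drawn here, read from left to right, is a 1,3-dipolar cycloaddition of a diazo compound to an alkyne.

Partner A is `[N-:5]=[N+:3]=[CH:2]c1ccc(Cl)cc1`, which bears C2, N3 and N5, and partner B is `C[C:4]#[C:6]CO`, which bears C4 and C6.

What can be read off the drawing alone? C2 carries the chlorophenyl ring, C4 the methyl group and C6 the hydroxymethyl group. The bonds that form are C2-C4 and N5-C6, and they close a ring of five atoms: C2, C4, C6, N5 and N3. The triple bond between C4 and C6 is drawn as a double bond in the product, the double bond between C2 and N3 is drawn as a single bond, and N3 and N5 are joined there by a double bond. That much is certain, and nothing in it says how hard the step is or what its transition state looks like.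

The forecaster had to reason toward those from the substituents. It reasoned that the aryl group on C2 would stabilise the dipole as a whole and raise the barrier somewhat. The methyl group was thought to be a mild donor. The forecaster judged the hydroxymethyl group to be roughly neutral, so it expected no strong polarisation of the alkyne to lower the barrier. From these considerations the forecaster inferred a value for the barrier.

For the geometry, the forecaster reasoned that the nucleophilic carbon C2 would reach toward C4 first, and it expected N5 to lag. The C2-C4 distance should therefore be the shorter of the two at the transition state. Both distances were expected to stay far from their product values. The alkyne should only be beginning to bend, and the forecaster concluded that an exothermic ring formation would have an early transition state.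

Each of these claims needs its own test, and the geometry is the place to start. Is the path one move or several? Along the path the bonds change in one stage.

How long are the two new contacts at the top of that path? The optimised structure has C2-C4 measuring 2.26 Å at the transition state; the forecast of 2.22 Å for C2-C4 came out 0.04 Å too short, which counts as a hit. The other forming bond shows N5-C6 measuring 2.28 Å; the forecast of 2.55 Å for N5-C6 came out 0.27 Å too long. For scale, the calculation has C2-C4 measuring 1.51 Å at the product end of the path and N5-C6 measuring 1.43 Å.

Distances leave open how much bond is present. As for the measure, the bond orders are of Wiberg's kind, in the IAO basis and the charges are IAO charges, at B3LYP-D3(BJ)/def2-SVP. The new bonds stand at a bond order of 0.29 for C2-C4 at the transition state and a bond order of 0.27 for N5-C6. The bonds already present in the partners come in with a bond order of 1.26 for C2-N3, a bond order of 2.48 for C4-C6 and a bond order of 2.25 for N5-N3.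

Where on the path does that place the transition state? C2-C4 has made 29% of its change in bond order, and N5-C6 has made 24% of its change in bond order. The two forming bonds have made 27% of their change in bond order on average. The blind forecast that the transition state would be early holds: this is an early transition state.

Has charge moved between the partners by this point? Partner A has given up 0.06 e of charge at the transition state, and partner B has taken up 0.06 e of charge at the transition state.

Which orbitals face each other across the smaller distance in energy? Partner A has the HOMO of partner A at -5.7 eV at B3LYP-D3(BJ)/def2-SVP and the LUMO of partner A at -1.8 eV at B3LYP-D3(BJ)/def2-SVP. Partner B has the HOMO of partner B at -7.0 eV at B3LYP-D3(BJ)/def2-SVP and the LUMO of partner B at 0.7 eV at B3LYP-D3(BJ)/def2-SVP. The gap from the HOMO of partner B to the LUMO of partner A at B3LYP-D3(BJ)/def2-SVP, 5.1 eV, is smaller than the gap from the HOMO of partner A to the LUMO of partner B at B3LYP-D3(BJ)/def2-SVP, 6.4 eV.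

That leaves the energies, and they mean nothing until their basis is named. For the energies, unless something else is named, an energy here is an electronic energy at ωB97M-V/def2-TZVP on geometries from B3LYP-D3(BJ)/def2-SVP in the gas phase and a barrier is counted from the separated molecules. Between the two ends of the step stands a -54.5 kcal/mol reaction energy between the separate, relaxed molecules of the two sides, in electronic energy at ωB97M-V/def2-TZVP//B3LYP-D3(BJ)/def2-SVP in the gas phase.

What does it cost each molecule to take up its shape at the top of the path? The electronic distortion energy of partner A at B3LYP-D3(BJ)/def2-SVP in the gas phase, 19.2 kcal/mol, is larger than that of partner B, 11.8 kcal/mol. Opposite that cost stands an electronic interaction energy of -18.3 kcal/mol between the two distorted partners at the transition state at B3LYP-D3(BJ)/def2-SVP in the gas phase.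

How high, then, is the pass itself? One figure is a barrier of 12.6 kcal/mol above the separated molecules, in electronic energy at B3LYP-D3(BJ)/def2-SVP in the gas phase. The second figure is a barrier of 16.8 kcal/mol above the separated molecules, in electronic energy at ωB97M-V/def2-TZVP//B3LYP-D3(BJ)/def2-SVP in the gas phase. The blind forecast of 16.0 kcal/mol for the barrier in electronic energy above the separated molecules at ωB97M-V/def2-TZVP//B3LYP-D3(BJ)/def2-SVP in the gas phase came out 0.8 kcal/mol too low, which counts as a hit.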